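Read from `COc1co[c:4]([N:1]=[N+:9]=[N-:8])[n:7]1>>COc1co[c:4]2[n:1][n:9][n:8][n:7]12`, the one bond to be made is N7-N8, and no bond is marked to break. As drawn, from left to right, this step is an azide-tetrazole ring closure. The reactant is a five-membered oxazole ring that carries an azide group on one carbon and a methoxy group on another. Going round the ring, C4 is joined to the ring oxygen on one side and to N7 on the other; N7 is joined in turn to the ring carbon that bears the methoxy group, and that carbon to a ring carbon with one hydrogen, which closes back to the ring oxygen. The azide chain stands on C4 through N1, runs on to N9, which has a formal positive charge, and ends at N8, which has a formal negative charge. So the two nitrogens that have to meet are the ring nitrogen N7 and the free end of the chain, N8. N7 bears no substituent in the reactant: its two neighbours are C4 and the carbon with the methoxy group. That methoxy group thus stands on the atom next to N7, and the ring oxygen stands next to C4. C4 bears no hydrogen, and its three neighbours, in both structures, are the ring oxygen, N7 and N1. The new bond N7-N8 joins the chain end to the ring, so C4, N1, N9, N8 and N7 make up a second five-membered ring. The product is a fused bicycle with no formal charges: the tetrazole ring and the oxazole ring share the C4-N7 bond, and N7 carries three ring bonds, to C4, to N8 and to the carbon with the methoxy group. C4-N1 is drawn as a single bond to the chain in the reactant and as a ring bond in the product, N1-N9 and N9-N8 each as a double bond in the chain and as a ring bond in the product, and C4-N7 as a ring bond on both sides. No atom enters or leaves: the product is an isomer of the reactant, and the methoxy group and the ring hydrogen stay where they are. Energies are electronic, at B3LYP-D3(BJ)/def2-SVP in the gas phase, counted from the minimum at the reactant end of the path; how far a bond has come means the share made of its change in Wiberg bond order between the path's two ends. The step has a barrier of 31.2 kcal/mol and a reaction energy of +18.9 kcal/mol. The saddle point has N7-N8 at 1.84 Å (bond order 0.57). 48%: so far the forming bond has come at the saddle point; over 382 steps of the class, computed alike, the median is 36%, and the middle eight tenths run from 23% to 39%: this step lies over the upper end of that span. These steps split at their median reaction energy, +0.9 kcal/mol: the half with the lower reaction energies has its saddle points at a median of 25%, the other half at 38%: in this class the bonds have come less far at the saddle points of the steps with the lower reaction energies; this step is of the half with the higher reaction energies. Beside two other classes computed alike, from the most downhill on, each with its median reaction energy and the median of how far the bonds have come at its saddle points: 273 steps of the kind a 1,3-dipolar cycloaddition of a nitrile imine to an alkene: -56.0 kcal/mol, 23%; 195 steps of the kind a rearrangement of an isocyanide to a nitrile: -19.3 kcal/mol, 61%; this step's own class, 382 steps: +0.9 kcal/mol, 36%. Eight of ten or more of the steps of this step's class keep within 13 points of its median; allow for as much on a next step of the class; less far the lower that next step's reaction energy. At the more reliable ωB97M-V/def2-TZVP the median reaction energy for this step's class would be about -5 kcal/mol in place of +0.9 kcal/mol, so over half of the steps counted for it are downhill, not uphill.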